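Here is today's case: `c1(C)cc(-c2nc(-n3nc(cc3C)C)nc(N(C(C)=O)C[CH:7]=[CH2:2])[c:3]2)c(cc1)C>>N1(C(C)=O)c2nc(nc([c:3]2[CH2:2][CH:7]C1)-c1c(C)ccc(C)c1)-n1nc(cc1C)C`. Begin with what surrounds the reacting atoms. C3 is the radical carbon of a pyrimidine ring. On one neighbour of C3 sits a dimethylphenyl group. On the other neighbour sits an amide nitrogen, and that nitrogen bears an acetyl group and the allyl group. A methylene links the nitrogen to C7, and C7 is double-bonded to the terminal carbon C2.

So which bonds have to change? One bond forms, C2-C3. C2-C7 becomes a single bond, and in the product C7 carries the radical. Notice that C2 and C7 both belong to the new ring. The step is a closure of a six-membered ring by an aryl radical at an allyl group.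

What do you want to know next? How far apart are C2 and C3 in the transition structure, and how long is C2-C7 there? Look at the optimised structure and you read C2-C3 measuring 2.32 Å at the transition state, beside C2-C7 at 1.34 Å at the saddle point. Now compare the two other pictures. For the alkene bond, you have C2-C7 measuring 1.32 Å in the path's first minimum. Then turn to the product, which has C2-C7 at 1.49 Å at the product end, beside C2-C3 at 1.51 Å at the path's end.

How high is the climb, then? For the energies, numbers mean gas-phase free energy (Grimme's treatment of low modes, at 298 K and 1 atm), counted from the minimum on the reactant side. The source of energies and structures is OrbMol v2 (a neural network potential). The calculation returns a barrier of 5.3 kcal/mol. And where does the step finish? You are looking at a -38.7 kcal/mol reaction energy, from the first minimum to the last. One initial conformer underlies the barrier. The potential imitates ωB97M-V/def2-TZVPD.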